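Start with what sits on the reacting carbons. The diene `[CH2:3]=[CH:4]/[CH:9]=[CH:6]/C` carries a methyl group on C6, while its other end, C3, is a plain methylene. In `O=C/[CH:8]=[CH:2]/Cl` the aldehyde group stands on C8 and the chlorine on C2. Two bonds form, C3-C2 and C6-C8, and a six-membered carbon ring closes. C3-C4, C9-C6 and C2-C8 each drop to a single bond. C4-C9 rises to a double bond. The product is `C[C@@H]1C=CC[C@@H](Cl)[C@@H]1C=O`, with methyl, aldehyde and chlorine on three neighbouring ring carbons. The path followed is the endo one, through a ring of six reacting atoms.

The forecaster reasoned that the aldehyde group makes its partner a readier acceptor and that the methyl group makes the diene a readier donor. It mistakenly thought that the chlorine's inductive pull takes back part of that help, when that pull in fact makes the dienophile a readier acceptor still. The methyl end was expected to cost some energy as C6 turns pyramidal. For the reaction energy the forecaster argued that two pi bonds are exchanged for two sigma bonds, and it expected a strong release of energy.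

Before any energy, the convention: the level is ωB97M-V/def2-TZVP//B3LYP-D3(BJ)/def2-SVP in the gas phase and the energies are given in electronic energy, unless something else is named; a barrier is counted from the separated molecules. For the saddle point the calculation finds a 16.7 kcal/mol barrier in electronic energy above the separated molecules at ωB97M-V/def2-TZVP//B3LYP-D3(BJ)/def2-SVP in the gas phase. The blind forecast of 18.0 kcal/mol for the barrier in electronic energy above the separated molecules at ωB97M-V/def2-TZVP//B3LYP-D3(BJ)/def2-SVP in the gas phase came out 1.3 kcal/mol too high, which counts as a hit. Across the whole step comes a reaction energy of -44.0 kcal/mol in electronic energy between the separate, relaxed molecules of the two sides at ωB97M-V/def2-TZVP//B3LYP-D3(BJ)/def2-SVP in the gas phase. On that second quantity, the blind forecast of -40.0 kcal/mol for the reaction energy in electronic energy between the separate, relaxed molecules of the two sides at ωB97M-V/def2-TZVP//B3LYP-D3(BJ)/def2-SVP in the gas phase came out 4.0 kcal/mol too high.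

The barrier computed above is one of several ways to quote the same saddle point. With vibrations in their ground state counted in, one gets an 18.8 kcal/mol barrier in electronic energy with zero-point energy above the separated molecules at ωB97M-V/def2-TZVP//B3LYP-D3(BJ)/def2-SVP in the gas phase. The thermal step after that leads to a 17.8 kcal/mol barrier in enthalpy above the separated molecules at ωB97M-V/def2-TZVP//B3LYP-D3(BJ)/def2-SVP in the gas phase. The free energy of activation is the free-energy difference between the saddle point and the starting molecules, with both enthalpy and entropy counted at a chosen temperature and standard state. In that kind the result is a 32.1 kcal/mol barrier in free energy (harmonic, 1 atm) above the separated molecules at ωB97M-V/def2-TZVP//B3LYP-D3(BJ)/def2-SVP in the gas phase. Treating the soft vibrations differently yields a 32.5 kcal/mol barrier in free energy (low modes after Grimme, 1 atm) above the separated molecules at ωB97M-V/def2-TZVP//B3LYP-D3(BJ)/def2-SVP in the gas phase. Changing the standard state as well yields a 30.6 kcal/mol barrier in free energy (low modes after Grimme, 1 M) above the separated molecules at ωB97M-V/def2-TZVP//B3LYP-D3(BJ)/def2-SVP in the gas phase.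

Next, the method: on the geometries optimised at B3LYP-D3(BJ)/def2-SVP, the saddle point's and those of the minima on both sides, the barrier in electronic energy above the separated molecules in the gas phase comes to 9.8 kcal/mol at B3LYP-D3(BJ)/def2-SVP, 14.3 kcal/mol at B3LYP-D3(BJ)/def2-TZVP, 16.0 kcal/mol at M06-2X/def2-TZVP, 11.7 kcal/mol at PBE0-D3(BJ)/def2-TZVP and 16.7 kcal/mol at ωB97M-V/def2-TZVP. Finally the surroundings, polar and then unpolar: going from the gas phase to the SMD (solvation model based on density) continuum model of acetonitrile at B3LYP-D3(BJ)/def2-SVP, in electronic energy, moves the barrier, counted from the separated molecules, by 0.4 kcal/mol, which counts as about the same, and going from the gas phase to the SMD (solvation model based on density) continuum model of toluene at B3LYP-D3(BJ)/def2-SVP, in electronic energy, moves the barrier, counted from the separated molecules, by 0.4 kcal/mol, which counts as about the same.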